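The forecaster had the drawn structures, the list of bonds that change, the level and the medium in front of it, and it had no number of the calculation. The reaction as drawn is `C[C:2]1=[C:8](c2cccc(C(F)(F)F)c2)[CH2:6][C:9](=O)[O:1][CH2:3]1>>C[C:2]([C:8](c1cccc(C(F)(F)F)c1)=[CH2:6])=[CH2:3].O=[C:9]=[O:1]`. As drawn, from left to right, this step is a retro-hetero-Diels-Alder loss of carbon dioxide from a 3,6-dihydro-2-pyranone to a diene.

What can be read off the drawing? The reactant has a six-membered ring. C2 carries a methyl group, C8 carries the aryl ring with its trifluoromethyl group, and C9 is the carbonyl carbon of the ester group. C6-C9 and C3-O1 break. C6-C8 and C2-C3 each rise to a double bond, while C8-C2 drops to a single bond. O1-C9 rises to a double bond, and C9 leaves with both its oxygens as carbon dioxide.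

How high should the climb be? The forecaster reasoned that a strong carbon-oxygen single bond and a carbon-carbon single bond would both have to be stretched. The forecaster concluded that the barrier would reflect that cost. The forecaster argued that the methyl group on C2 and the aryl group on C8 would give a little help to the delocalization developing over C6, C8 and C2.

How should the two breaking bonds compare? The forecaster judged C6-C9 to be the weaker of the two. The aryl group was mistakenly expected to absorb the charge and radical character of its stretching (the group sits on C8, the middle carbon of the resulting allyl unit, where it cannot take them up by conjugation), and C6-C9 was expected to be the longer bond at the transition state. C3-O1 was expected to be held by the overlap of the oxygen lone pairs with the developing carbonyl, a premise that is probably mistaken, since that overlap strengthens O1-C9 rather than C3-O1. The forecaster pictured a central transition state.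

What does the calculation give for the climb? The level is PBE0-D3(BJ)/def2-SVP//B3LYP-D3(BJ)/def2-SVP in the gas phase and the energies are given in electronic energy, unless something else is named; a barrier is counted from the minimum at the reactant end of the path. The barrier in electronic energy above the minimum at the reactant end of the path in the gas phase, always with the saddle point and the minima on both sides as optimised at B3LYP-D3(BJ)/def2-SVP, comes to 38.0 kcal/mol at B3LYP-D3(BJ)/def2-SVP, 38.3 kcal/mol at B3LYP/6-31G(d), 35.3 kcal/mol at B3LYP-D3(BJ)/def2-TZVP, 42.2 kcal/mol at ωB97X-D/6-311+G(d,p) and 43.6 kcal/mol at PBE0-D3(BJ)/def2-SVP. The blind forecast of 44.0 kcal/mol for the barrier in electronic energy above the minimum at the reactant end of the path at PBE0-D3(BJ)/def2-SVP//B3LYP-D3(BJ)/def2-SVP in the gas phase was 0.4 kcal/mol too high, which counts as a hit. For the overall change the calculation arrives at a reaction energy in electronic energy between the minima at the two ends of the path at PBE0-D3(BJ)/def2-SVP//B3LYP-D3(BJ)/def2-SVP in the gas phase that comes to 7.2 kcal/mol.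

What happens to the two lengths? The optimised ring has C6-C9 at 1.52 Å at the reactant end of the path and C3-O1 at 1.43 Å. Moving on along the path, the structure has C6-C9 at 1.72 Å at the transition state. The forecast of 2.30 Å for C6-C9 was 0.58 Å too long. The carbon-oxygen bond appears with C3-O1 at 2.25 Å. The forecast of 2.05 Å for C3-O1 was 0.20 Å too short.

How far has each bond come in electronic terms? Bond orders are Wiberg bond orders in the IAO basis and charges are IAO charges, at B3LYP-D3(BJ)/def2-SVP. The breaking bonds show a bond order of 0.66 for C6-C9 at the transition state and a bond order of 0.26 for C3-O1. The bonds of the forming diene show a bond order of 1.23 for C6-C8, a bond order of 1.51 for C2-C3 and a bond order of 1.33 for C8-C2. The departing carbon dioxide unit has a bond order of 1.51 for O1-C9.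

Where do the charges stand along the breaking carbon-oxygen bond? The oxygen end has -0.33 e on O1 at the reactant end of the path and -0.44 e on O1 at the transition state. The carbon end has -0.05 e on C3 at the reactant end of the path and -0.11 e on C3 at the transition state.

Where on the path does the saddle point lie? C6-C9 stands at 31% of its change in bond order, and C3-O1 stands at 73% of its change in bond order. At the transition state, C3-O1 is further along than C6-C9. The two breaking bonds have made 52% of their change in bond order on average at the transition state, with a synchronicity of 0.60 at the transition state. The blind forecast that the transition state would be central holds: the saddle point is central. With the geometries unchanged, a better level, ωB97M-V/def2-TZVP, gives this step a barrier of 44.2 kcal/mol and a reaction energy of 0.0 kcal/mol.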